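Look at the ring with me, and start where the forecaster started. The forecaster thought at once of a hydrogen hopping between two neighbouring atoms. You have the reactant `O=C1NCC[CH2:5][NH:8]1`, a six-membered ring with a carbonyl group flanked by two nitrogens. You have the product `O=C1NCC[CH-:5][NH2+:8]1`, the same ring with a negative formal charge on C5 and a positive one on N8. What has to happen between the two drawings? C5-H5 breaks. N8-H5 forms. C5 and N8 are bonded to each other, so the reacting atoms C5, H5 and N8 make a ring of three atoms at the transition state.

How did the forecaster get from there to a barrier? The forecaster reasoned that the cost would be that of creating two opposite charges on adjacent atoms with no surrounding medium to help. It reasoned that a plain methylene carbon would have nothing to spread the new negative charge into, and that only the positive nitrogen next door could offer some relief. The forecaster argued that the lone pair on N8 should already be committed to the carbonyl group, so it expected N8 to be a poor acceptor for the proton. It expected both bonds to H5 to be badly bent in the three-membered arrangement. The forecaster concluded that the barrier should be very large.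

And the position of the transition state? The forecaster reasoned that such a costly product would push the transition state toward the product side. It therefore expected H5 to sit closer to N8 than to C5 at that point, with C5-H5 stretched and N8-H5 still some way from its final length.

Now to what the calculation gives, geometry to begin with. Where does H5 start, and where does it end up? The calculation gives C5-H5 at 1.11 Å at the reactant end of the path. For the new bond it gives N8-H5 at 1.02 Å at the product end of the path. At the saddle point you find N8-H5 at 1.09 Å and C5-H5 at 1.55 Å at the transition state.

You will want a second measure beside the lengths. A word on terms: by bond order is meant the Wiberg bond order in the IAO basis, by charge the IAO charge, at B3LYP-D3(BJ)/def2-SVP. The calculation gives a bond order of 0.63 for N8-H5 at the transition state and a bond order of 0.24 for C5-H5. As for progress, on average the two forming and breaking bonds stand at 73% of their change in bond order. On the course of the path, along the path the bonds change in one stage.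

What do the charges do? On the carbon, the calculation gives C5 with a charge of -0.13 e at the reactant end of the path and then C5 with a charge of -0.41 e at the transition state. The migrating hydrogen appears as H5 with a charge of 0.11 e at the reactant end of the path and as H5 with a charge of 0.32 e at the transition state.

How high is the climb? You need the convention before any energy: barriers are counted from the minimum at the reactant end of the path; unless something else is named they are given in electronic energy, in the gas phase, at ωB97M-V/def2-TZVP//B3LYP-D3(BJ)/def2-SVP. The calculation gives a barrier of 87.8 kcal/mol in electronic energy above the minimum at the reactant end of the path at ωB97M-V/def2-TZVP//B3LYP-D3(BJ)/def2-SVP in the gas phase. For the whole step it gives a reaction energy of 72.3 kcal/mol in electronic energy between the minima at the two ends of the path at ωB97M-V/def2-TZVP//B3LYP-D3(BJ)/def2-SVP in the gas phase.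

Now take the guesses one by one. On the barrier, the blind forecast of 72.0 kcal/mol for the barrier in electronic energy above the minimum at the reactant end of the path at ωB97M-V/def2-TZVP//B3LYP-D3(BJ)/def2-SVP in the gas phase came out 15.8 kcal/mol too low. On the position along the path, the blind forecast that the transition state would be late holds: this is a late transition state. On the bond to nitrogen, the blind forecast of 1.30 Å for N8-H5 at the transition state came out 0.21 Å too long. On the bond to carbon, the forecast of 1.40 Å for C5-H5 came out 0.15 Å too short, which counts as a hit.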